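`CC(=O)[C:7](CCC/[CH:4]=[CH:9]/[CH:5]=[CH2:6])=[CH2:3]`

Seeing the structures, the forecaster pictured the conjugated carbons C4, C9, C5 and C6 at one end of a chain, facing the C3-C7 double bond that carries an acetyl group. The step as drawn is `CC(=O)[C:7](CCC/[CH:4]=[CH:9]/[CH:5]=[CH2:6])=[CH2:3]>>CC(=O)[C@@:7]12CCC[C@H:4]1[CH:9]=[CH:5][CH2:6][CH2:3]2`. The step drawn here, read from left to right, is an intramolecular Diels-Alder reaction. Two bonds form, C6-C3 and C4-C7. In the drawing, C5-C9 rises to a double bond, and C6-C5, C9-C4 and C3-C7 each drop to a single bond. C6 and C3 are both terminal methylene carbons in the reactant. C7 bears the acetyl group and is tied to C4 through three methylene carbons. The product has a five-membered ring fused to a six-membered ring, and C7 is a quaternary carbon at the fusion.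

The forecaster reasoned that the acetyl group would make C3 the more electrophilic carbon of the dienophile. It reasoned that the cycloaddition would be concerted but clearly asynchronous. The forecaster expected C6-C3 to be the shorter forming bond at the transition state. It reasoned that C4-C7 would stay longer because it joined two substituted carbons. The forecaster judged that the acetyl group would ease the climb and that the tether would remove the entropic cost. It reasoned that a trans fusion across three tether atoms and an s-trans enone would add to the barrier. The forecaster concluded that an exothermic step with these two bonds would have a central transition state.

The calculation locates a saddle point with a single imaginary frequency of 440i cm-1, and the path has a single stage. At this saddle point the ring fusion is trans, and the oxygen of the acetyl group lies on the side of its bond to C7 away from C3-C7.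

Consider the bond between the two methylene ends. The computed path ends with C6-C3 at 1.55 Å at the product end of the path. The saddle point has C6-C3 at 2.19 Å at the transition state, and the forecast of 2.15 Å for C6-C3 proved 0.04 Å too short, which counts as a hit. The other forming bond closes the five-membered ring, and the path ends with C4-C7 at 1.56 Å at the product end of the path. The optimised structure at the saddle point shows C4-C7 at 2.32 Å at the transition state, and the forecast of 2.55 Å for C4-C7 proved 0.23 Å too long.

How far have the bonds come? Bond orders are Wiberg bond orders in the IAO basis and charges are IAO charges, at B3LYP-D3(BJ)/def2-SVP. The bond order of C6-C3 at the transition state, 0.41, is larger than that of C4-C7, 0.26. The conjugated unit shows a bond order of 1.49 for C6-C5 at the transition state, a bond order of 1.51 for C9-C4 and a bond order of 1.36 for C5-C9. The dienophile has a bond order of 1.45 for C3-C7. C6-C3 has covered 41% of the way to its product bond order, and C4-C7 has covered 27% of the way to its product bond order. The pair of forming bonds shows a synchronicity of 0.80 at the transition state. In the motion across the saddle point, C6-C3 makes up 69% of the stretching of the two forming bonds in the imaginary mode, and C4-C7 makes up 31% of the stretching of the two forming bonds in the imaginary mode. The two forming bonds have made 34% of their change in bond order on average at the transition state. The blind forecast that the transition state would be central does not hold: the saddle point is early.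

The energies come next. Energies are given in electronic energy at ωB97M-V/def2-TZVP//B3LYP-D3(BJ)/def2-SVP in the gas phase and a barrier is counted from the minimum at the reactant end of the path, unless something else is named. The whole step carries a -30.0 kcal/mol reaction energy at ωB97M-V/def2-TZVP//B3LYP-D3(BJ)/def2-SVP in the gas phase, in electronic energy, between the minima at the two ends of the path. The climb to the saddle point comes out as a barrier of 22.9 kcal/mol at ωB97M-V/def2-TZVP//B3LYP-D3(BJ)/def2-SVP in the gas phase, in electronic energy, above the minimum at the reactant end of the path. The blind forecast of 24.0 kcal/mol for the barrier in electronic energy above the minimum at the reactant end of the path at ωB97M-V/def2-TZVP//B3LYP-D3(BJ)/def2-SVP in the gas phase proved 1.1 kcal/mol too high, which counts as a hit.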